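The first partner, `[CH:3]#[N+:5][CH2-:2]`, is a chain of three heavy atoms. Its centre is N5, which carries a formal positive charge. On one side stands C3, a carbon with one hydrogen, drawn with a triple bond to N5. On the other side stands C2, a methylene carbon with a formal negative charge.

The second partner, `CC(=O)[C:1](C)=[CH2:4]`, has a carbon-carbon double bond, C4-C1. C4 is a bare methylene end. C1 carries a methyl group and an acetyl group and has no hydrogen of its own.

The product, `CC(=O)[C@:1]1(C)[CH2:2][N:5]=[CH:3][CH2:4]1`, is a ring of five atoms. Reading round it shows what must happen. C3-C4 forms, and C2-C1 forms. C4-C1 drops to a single bond. C1 becomes a carbon with four different neighbours, still holding its methyl and acetyl groups. In the ring N5 is drawn with a double bond to C3 and a single bond to C2. In the transition state in the calculation, the carbonyl of the acetyl group is s-trans to the reacting C4-C1 double bond.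

Three questions are open. Does the ring close in a single stage, or does something lie between? Where on the path does the transition state stand? And how long are the two new bonds there, and again when the energy has gone below the starting level?

On the number of stages, the path has a single stage.

To follow the bonds a measure is needed: bond orders are Wiberg bond orders in the IAO basis. An energy scale is needed as well: what follows is electronic energy at B3LYP-D3(BJ)/def2-SVP in the gas phase wherever nothing else is named, with each barrier counted from the complex of the two partners.

Where is the top of the path? In the computed profile the transition state comes at 31% of the stretch of the path in which the bonds change. As for what that says of the bonds, judged by how far the bond changes have come, the transition state is early.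

What do the two contacts between the partners look like at this top? The things to look at are the distance from the hydrogen-bearing carbon C3 to the methylene end C4, and the distance from the anionic carbon C2 to the substituted carbon C1. The optimised path shows that at 31% of the stretch of the path in which the bonds change the electronic energy at B3LYP-D3(BJ)/def2-SVP in the gas phase is 5.8 kcal/mol above the complex of the two partners, with C3-C4 at 2.31 Å (bond order 0.29), C2-C1 at 2.64 Å (0.16).

How high is the climb? The calculation gives a barrier of 5.8 kcal/mol in electronic energy above the complex of the two partners at B3LYP-D3(BJ)/def2-SVP in the gas phase. With single-point energies on the same geometries the result is a barrier of 8.1 kcal/mol in electronic energy above the complex of the two partners at ωB97M-V/def2-TZVP//B3LYP-D3(BJ)/def2-SVP in the gas phase.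

At what part of the path does each new bond reach the middle of its change? For the bond at the methylene end, C3-C4 is half changed at 45% of the stretch of the path in which the bonds change. For the bond at the substituted carbon, C2-C1 is half changed at 58% of that stretch.

What remains is the product side. Look again at the same two distances, and at the energy relative to the starting complex, at a point beyond both of these marks: at 75% of the stretch of the path in which the bonds change the electronic energy at B3LYP-D3(BJ)/def2-SVP in the gas phase is 28.3 kcal/mol below the complex of the two partners, with C3-C4 at 1.66 Å (bond order 0.92), C2-C1 at 2.17 Å (0.64).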